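What sits on the reacting atoms can be read off the drawing: `c1cc(-n2c(=O)[c:2](c(cn2)Sc2nnc(s2)NC)[Cl:5])ccc1.c1[n-:4]ncc1>>n1nc(NC)sc1Sc1cnn(-c2ccccc2)c(=O)[c:2]1-[n:4]1cccn1.[Cl-:5]`. C2 bears the chlorine Cl5 and belongs to a six-membered ring with two adjacent ring nitrogens, one of which carries a phenyl group. Its neighbours in that ring are the carbonyl carbon and the carbon that carries the sulfur, and the sulfur links the ring to a second, five-membered ring. N4 is the anionic nitrogen of the pyrazolide, and it stands beside a second ring nitrogen. The C2-N4 bond forms and the C2-Cl5 bond breaks.

The change drawn is an attack of an anionic nucleophile on an aromatic carbon that carries a halogen.

What would one expect from these structures alone? The forecaster reasoned that attack at C2 would push negative charge onto the sulfur-bearing neighbour and on to the ring nitrogen. The forecaster argued that the carbonyl group could not accept that charge directly and judged the ring only reasonably activated. It thought the group on sulfur would add further acceptor character. The partners would have to give up a favourable geometry, and C2 would have to pyramidalise at some cost in ring conjugation. The forecaster reasoned that these costs would set the barrier. A good leaving group and a stabilised nucleophile should leave any adduct shallow. At the saddle point the new bond should be substantially formed but longer than a normal single bond. The bond to chlorine should stretch moderately, since departure of chloride should have begun.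

What has to be known now? Two yardsticks help: C2-Cl5 at 1.72 Å at the path's start and C2-N4 at 1.40 Å at the product end. And the saddle point itself? The computed structure has lengths of 2.05 Å for C2-N4 and 1.73 Å for C2-Cl5 at the saddle. Taking the new bond, the guess of 1.85 Å for C2-N4 was 0.20 Å too short. The forecast of 1.98 Å for C2-Cl5 turned out 0.25 Å too long.

How much bonding do those lengths stand for? Charges and Wiberg bond orders are those of GFN2-xTB. On that measure the structure has C2-N4 with a bond order of 0.34 at the saddle and C2-Cl5 with a bond order of 0.98. Which partner supplies the electrons? The pyrazolide has given up charge at the saddle point, and the substrate has taken up charge at the transition state.

Then comes the question of cost. A neural network potential named OrbMol v2 supplied both geometries and energies. The measure is gas-phase electronic energy, from the complex of both partners, save where noted. How high is the climb? The step faces a 9.9 kcal/mol barrier. The blind guess of 13.0 kcal/mol for the barrier lay 3.1 kcal/mol too high. And where does the step finish? The calculation reports a reaction energy that comes to -26.1 kcal/mol from start to end of the path, with the products still together as one complex. The path began from one starting conformer. The potential was fitted to ωB97M-V/def2-TZVPD. The energy of the saddle point was lowered by three tenths of a kcal/mol, to match DFT on similar steps.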